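Two bonds form and one breaks in `C[C:3]#[CH:4].COC(=O)C[S:8][OH:5]>>COC(=O)C[S@:8](/[CH:4]=[CH:3]/C)=[O:5]`: C3-H5 and C4-S8 are new, and O5-H5 is lost. H5 leaves O5 and ends on C3, the alkyne carbon that carries the methyl group, while S8 takes up C4, the terminal alkyne carbon. O5 stays attached to S8 and becomes the sulfoxide oxygen of the product. The ester side chain on S8 is drawn alike on both sides. In the drawn product, the methyl group and S8 stand on opposite sides of the carbon-carbon double bond, which places H5 and S8 on the same side. As drawn, from left to right, this step is a syn addition of a sulfenic acid to an alkyne over five centres, giving the vinyl sulfoxide.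

The saddle point and the minima on both sides were optimised at B3LYP-D3(BJ)/def2-SVP. Every other level discussed here is a single point on the structures from that optimisation. Two matters are open. How high does the saddle point stand above the two separated molecules, and what is the energy of the overall change? And how far do these two figures differ when the level is changed?

In what follows, energies are given in electronic energy at B3LYP-D3(BJ)/def2-SVP in the gas phase and a barrier is counted from the separated molecules, unless something else is named. For the step as drawn, the calculation arrives at a barrier of 13.7 kcal/mol at B3LYP-D3(BJ)/def2-SVP in the gas phase, in electronic energy, above the separated molecules. The overall change comes out as a -22.7 kcal/mol reaction energy at B3LYP-D3(BJ)/def2-SVP in the gas phase, in electronic energy, between the separate, relaxed molecules of the two sides.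

The first comparison changes the basis set alone. On those geometries the result is a barrier of 14.9 kcal/mol at B3LYP-D3(BJ)/def2-TZVP//B3LYP-D3(BJ)/def2-SVP in the gas phase, in electronic energy, above the separated molecules. For the overall change it returns a -28.9 kcal/mol reaction energy at B3LYP-D3(BJ)/def2-TZVP//B3LYP-D3(BJ)/def2-SVP in the gas phase, in electronic energy, between the separate, relaxed molecules of the two sides. Set against the starting figure, from B3LYP-D3(BJ)/def2-SVP to B3LYP-D3(BJ)/def2-TZVP//B3LYP-D3(BJ)/def2-SVP the barrier, counted from the separated molecules, rises by 1.2 kcal/mol; both barriers are in electronic energy in the gas phase.

The second comparison keeps the basis set of the optimisation and changes the functional. Computed on the same geometries is a barrier of 11.8 kcal/mol at PBE0-D3(BJ)/def2-SVP//B3LYP-D3(BJ)/def2-SVP in the gas phase, in electronic energy, above the separated molecules. The overall change is now a -26.4 kcal/mol reaction energy at PBE0-D3(BJ)/def2-SVP//B3LYP-D3(BJ)/def2-SVP in the gas phase, in electronic energy, between the separate, relaxed molecules of the two sides. As a shift, from B3LYP-D3(BJ)/def2-SVP to PBE0-D3(BJ)/def2-SVP//B3LYP-D3(BJ)/def2-SVP the barrier, counted from the separated molecules, falls by 1.9 kcal/mol; both barriers are in electronic energy in the gas phase.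

The third comparison differs from the optimisation in both functional and basis set. What does the saddle point come to here? The calculation places it at a barrier of 22.8 kcal/mol at M06-2X/6-311+G(d,p)//B3LYP-D3(BJ)/def2-SVP in the gas phase, in electronic energy, above the separated molecules. Its companion figure for the overall change is a -15.2 kcal/mol reaction energy at M06-2X/6-311+G(d,p)//B3LYP-D3(BJ)/def2-SVP in the gas phase, in electronic energy, between the separate, relaxed molecules of the two sides. Measured against the starting figure, from B3LYP-D3(BJ)/def2-SVP to M06-2X/6-311+G(d,p)//B3LYP-D3(BJ)/def2-SVP the barrier, counted from the separated molecules, rises by 9.1 kcal/mol; both barriers are in electronic energy in the gas phase. Outside that comparison, ωB97M-V/def2-TZVP, which benchmarks usually find more accurate, gives this step a barrier of 19.8 kcal/mol and a reaction energy of -26.4 kcal/mol on the same geometries.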